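`Cl/[CH:9]=[CH:7]/[CH:3]=[CH:1]/CCC[CH:2]=[CH2:5]`

A chlorine atom sits on C9, one end of the conjugated chain C9, C7, C3, C1. The other end, C1, carries a tether of three methylene groups, and the far end of that tether holds C2, which is double-bonded to the terminal methylene carbon C5. The step is drawn as `Cl/[CH:9]=[CH:7]/[CH:3]=[CH:1]/CCC[CH:2]=[CH2:5]>>Cl[C@H:9]1[CH2:5][C@@H:2]2CCC[C@H:1]2[CH:3]=[CH:7]1`. As drawn, from left to right, this step is an intramolecular Diels-Alder reaction. The bonds C1-C2 and C9-C5 form, C3-C7 rises to a double bond, and C1-C3, C7-C9 and C2-C5 each drop to a single bond. The product holds a five-membered ring fused to a six-membered ring. At the transition state the ring fusion is trans.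

The forecaster reasoned that an unactivated alkene and a diene with only a chlorine would offer no strong electronic pairing to lower the barrier. It reasoned that the trans fusion would avoid eclipsing at the fusion carbons but bring some angle cost at the transition state. The forecaster argued that converting two pi bonds into two sigma bonds should be downhill. It thought the lost diene conjugation would be partly offset by the chlorine on a saturated carbon. It judged that the trans-fused bicycle would trim the exothermicity a little.

One saddle point can be quoted as several barriers, so the convention comes first. The setting, unless another is named: electronic energy, ωB97M-V/def2-TZVP//B3LYP-D3(BJ)/def2-SVP, the gas phase, with a barrier measured from the reactant at its lowest located minimum. The calculation gives a barrier that comes to 27.7 kcal/mol in electronic energy above the reactant at its lowest located minimum at ωB97M-V/def2-TZVP//B3LYP-D3(BJ)/def2-SVP in the gas phase. The blind forecast of 25.0 kcal/mol for the barrier in electronic energy above the reactant at its lowest located minimum at ωB97M-V/def2-TZVP//B3LYP-D3(BJ)/def2-SVP in the gas phase came out 2.7 kcal/mol too low.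

Other levels can be laid on the same geometries. On the geometries optimised at B3LYP-D3(BJ)/def2-SVP, the saddle point's and those of the minima on both sides, the barrier in electronic energy above the reactant at its lowest located minimum in the gas phase comes to 23.1 kcal/mol at B3LYP-D3(BJ)/def2-SVP, 25.9 kcal/mol at B3LYP-D3(BJ)/def2-TZVP, 25.7 kcal/mol at M06-2X/6-311+G(d,p) and 27.7 kcal/mol at ωB97M-V/def2-TZVP. Seen as a shift, with B3LYP-D3(BJ)/def2-SVP as the reference, B3LYP-D3(BJ)/def2-TZVP//B3LYP-D3(BJ)/def2-SVP gives a barrier, counted from the reactant at its lowest located minimum, that is 2.8 kcal/mol higher, in electronic energy in the gas phase. Likewise, with B3LYP-D3(BJ)/def2-SVP as the reference, M06-2X/6-311+G(d,p)//B3LYP-D3(BJ)/def2-SVP gives a barrier, counted from the reactant at its lowest located minimum, that is 2.6 kcal/mol higher, in electronic energy in the gas phase.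

A continuum medium is the last variation. For acetonitrile, going from the gas phase to a conductor-like polarizable continuum model of acetonitrile at B3LYP-D3(BJ)/def2-SVP, in electronic energy, moves the barrier, counted from the reactant at its lowest located minimum, by 0.3 kcal/mol: the two values count as about the same; going from the gas phase to the SMD (solvation model based on density) continuum model of acetonitrile at B3LYP-D3(BJ)/def2-SVP, in electronic energy, moves the barrier, counted from the reactant at its lowest located minimum, by 0.0 kcal/mol: the two values count as about the same. For toluene, going from the gas phase to a conductor-like polarizable continuum model of toluene at B3LYP-D3(BJ)/def2-SVP, in electronic energy, moves the barrier, counted from the reactant at its lowest located minimum, by 0.2 kcal/mol: the two values count as about the same; going from the gas phase to the SMD (solvation model based on density) continuum model of toluene at B3LYP-D3(BJ)/def2-SVP, in electronic energy, moves the barrier, counted from the reactant at its lowest located minimum, by 0.0 kcal/mol: the two values count as about the same.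

Next comes the end of the path. The step ends with a reaction energy that comes to -40.7 kcal/mol in electronic energy between the minima at the two ends of the path at ωB97M-V/def2-TZVP//B3LYP-D3(BJ)/def2-SVP in the gas phase. The path also has a reaction energy that comes to -37.2 kcal/mol in electronic energy between the minima at the two ends of the path at B3LYP-D3(BJ)/def2-SVP in the gas phase. The step carries a reaction energy that comes to -37.0 kcal/mol in electronic energy between the reactant and the product, each at its lowest located minimum at ωB97M-V/def2-TZVP//B3LYP-D3(BJ)/def2-SVP in the gas phase. The blind forecast of -34.0 kcal/mol for the reaction energy in electronic energy between the reactant and the product, each at its lowest located minimum at ωB97M-V/def2-TZVP//B3LYP-D3(BJ)/def2-SVP in the gas phase came out 3.0 kcal/mol too high.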